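What changes in this step, bond by bond, and how high is its barrier?

Look at the groups on the reacting atoms in the drawing: `Cc1ccc([SiH2:7][C:8](C)=[O:6])cc1>>Cc1ccc([SiH2:7][O:6][C:8]C)cc1`.

The step drawn here, read from left to right, is a 1,2-shift of silicon from carbon to oxygen in an acylsilane.

On the left, C8 is a carbonyl carbon with three neighbours: a methyl group, O6 through a double bond, and Si7 through a single bond. O6 has C8 as its one neighbour. Si7 has four neighbours: C8, two hydrogens and a benzene ring. That ring has six carbons and carries a methyl group para to its point of attachment, so the molecule holds two methyl groups, one on the ring and one on the carbonyl carbon. No formal charge stands on any atom in either structure, and the two structures are isomers: no atom enters or leaves.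

Now read across the arrow, keeping to the three labelled atoms. The Si7-C8 bond breaks. The Si7-O6 bond forms. The C8-O6 bond drops to a single bond. The ring, its methyl group, the two hydrogens on Si7 and the methyl group on C8 take no part in these changes as drawn, and each stays on the atom that bore it on the left.

What is new on the right is the silicon-oxygen link. O6 now bears two neighbours, Si7 and C8, each through a single bond. Si7 has O6 in the place that C8 held. C8 now bears two neighbours, the methyl group and O6, and is drawn with no further bond.

In this class one molecule passes through the saddle point; level, geometries and harmonic frequencies: B3LYP-D3(BJ)/def2-SVP, gas phase; both barriers count from the reactant at its lowest located minimum.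

Zero-point energy is what a molecule's vibrations keep at absolute zero; a barrier takes in its change from starting point to saddle point.

The barrier goes from 35.0 kcal/mol in electronic energy to 34.3 kcal/mol with zero-point energy: by -0.7 kcal/mol.

In the 81 reactions counted for this class the median correction is -0.7 kcal/mol, four in five from -1.1 kcal/mol to -0.4 kcal/mol.

Taking 0.7 kcal/mol off the electronic barrier of each of these reactions gave the one with zero-point energy to within 0.4 kcal/mol in at least four cases in five: the margin to keep.

35.0 kcal/mol less 0.7 kcal/mol leaves 34.3 kcal/mol; computed: 34.3 kcal/mol; the gap, 0.0 kcal/mol, lies inside the margin. This step's electronic barrier is better taken from ωB97M-V/def2-TZVP, which on the same geometries gives 27.4 kcal/mol.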